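Notes to self. Start at the reactant end of the path, where every bond still stands as drawn on the left: `COc1ccccc1[N+:6]([CH-:5][CH:4]=[CH2:7])=[CH2:2]>>COc1ccccc1[N:6]1[CH:5]=[CH:4][CH2:7][CH2:2]1`. The step drawn here, read from left to right, is a 1,5-electrocyclisation of a C-vinyl azomethine ylide.

Reactant, atom by atom. N6 has three neighbours: C2, C5 and a carbon of the aryl ring. It carries the formal plus charge and has a double bond to C2, which is a methylene carbon with two hydrogens and no other group. C5 carries the formal minus charge and has one hydrogen, and it is bonded to N6 and to C4. The vinyl group is attached at C5: C4 is its inner carbon, with one hydrogen, and C7 is its terminal methylene carbon, with two hydrogens. C4-C7 is drawn as a double bond. Read as a chain, the reacting atoms run C2, N6, C5, C4, C7, and both ends are bare methylene carbons. The formal charges cancel, so the reactant is neutral overall.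

The group on N6 is an ortho-methoxyphenyl ring: the methoxy group stands on the ring carbon next to the one bonded to N6. That places it next to the reacting atoms, on the nitrogen in the middle of the chain.

Now the product. It is neutral, with no formal charges left, and it holds a five-membered ring made of one nitrogen and four carbons. Going round that ring: N6, C5, C4, C7, C2, and back to N6.

Bond by bond, then. One bond forms: C2-C7 joins the two ends of the chain, and that closes the ring. C5-C4 rises to a double bond. N6-C2 drops to a single bond. C4-C7 drops to a single bond. No bond breaks in this step, and the other three only change order. In the product, C2 and C7 are ring methylene carbons with two hydrogens each, and C5 and C4 each keep their one hydrogen and share the ring's double bond. N6 ends with three single bonds, one of them to the aryl ring. The aryl ring and its methoxy group are drawn the same on both sides.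

At B3LYP-D3(BJ)/def2-SVP in the gas phase: electronic energies, counted from the minimum at the reactant end of the path; a bond's progress is the share made of its change in Wiberg bond order between the path's two ends. 9.5 kcal/mol up to the saddle point, -40.9 kcal/mol from end to end of the path. At the saddle point C2-C7 measures 2.49 Å (bond order 0.44). 31%: so far the forming bond has come at the saddle point; over 95 steps of the class, computed alike, the median is 31%, and the middle eight tenths run from 30% to 33%: this step lies at that median. Up to a reaction energy of -40.9 kcal/mol, their median, these steps make up the more downhill half, with saddle points at a median of 31%; the other half at 32%: within a point of each other: in this class the two halves do not part; this step is of the more downhill half. Three classes computed alike, in the order of their median reaction energies, each with that median and with the median of how far the bonds have come at its saddle points: this step's own class, 95 steps: -40.9 kcal/mol, 31%; 44 steps of the kind an uncatalysed four-centre hydrosilylation of an imine: -28.9 kcal/mol, 46%; 385 steps of the kind an azide-tetrazole ring closure: +0.9 kcal/mol, 36%. Within 2 points of the median of this step's class: there lie eight of ten or more of its steps, and so much a next step of the class has to allow for. At the more reliable ωB97M-V/def2-TZVP the median reaction energy for the azide-tetrazole ring closure would be about -5 kcal/mol in place of +0.9 kcal/mol, so over half of the steps counted for it are downhill, not uphill.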